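How close can somebody come to this transition state from the drawn structures alone?

Let us take it slowly, beginning with what the forecaster could see: the structures, the bonds that change, the level, the medium and what was asked. It could see no number of the calculation.

Here is the reaction as drawn: `C[C:10](c1c(F)c(F)c(F)c(F)c1F)=[CH2:6].C[C:9](=[O:7])[O:3][OH:1]>>C[C@:10]1(c2c(F)c(F)c(F)c(F)c2F)[CH2:6][O:1]1.C[C:9]([OH:7])=[O:3]`

As drawn, from left to right, this step is an epoxidation of an alkene by a peracid (the Prilezhaev reaction).

Partner A is `[CH2:6]=[C:10](C)c1c(F)c(F)c(F)c(F)c1F`, which bears C6 and C10, and partner B is `C[C:9](=[O:7])[O:3][OH:1]`, which bears O1, O3, H1, O7 and C9.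

In partner A, C10 carries a methyl group and a pentafluorophenyl group, and C6 is a methylene end. In partner B, O1 is bonded to H1 and to O3. O3 is bonded to C9, and C9 also carries the doubly bonded O7. As drawn, C6-O1, C10-O1 and H1-O7 form, while O1-H1 and O1-O3 break.

From these structures the forecaster reasoned that electron density would flow from the double bond into the antibonding orbital of the peroxide bond. It reasoned that the barrier would depend on how nucleophilic the double bond was. The forecaster expected the pentafluorophenyl ring to deplete the double bond more than it stabilised any positive character. The forecaster thought the methyl group would partly compensate. Next the forecaster guessed a value for the barrier above the separated molecules.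

The forecaster reasoned that the alkene would be the nucleophile and that the peroxide bond would be weak. The transition state should then come before much of the oxygen transfer had happened. The new carbon-oxygen bonds should still be long. The forecaster expected O1-H1 to stay essentially intact and to lengthen only slightly. It expected H1-O7 to remain a contact with the proton still on O1. The forecaster concluded that the transition state would be early.

Now to the calculation, and to the height of the climb. The level is PBE0-D3(BJ)/def2-TZVP//B3LYP-D3(BJ)/def2-SVP in the gas phase and the energies are given in electronic energy, unless something else is named; a barrier is counted from the separated molecules. For the climb itself, the barrier in electronic energy above the separated molecules in the gas phase, always with the saddle point and the minima on both sides as optimised at B3LYP-D3(BJ)/def2-SVP, comes to 12.5 kcal/mol at B3LYP-D3(BJ)/def2-SVP, 26.4 kcal/mol at M06-2X/6-31G(d), 28.7 kcal/mol at M06-2X/def2-TZVP, 24.5 kcal/mol at ωB97M-V/def2-TZVP and 17.8 kcal/mol at PBE0-D3(BJ)/def2-TZVP. The blind forecast of 15.0 kcal/mol for the barrier in electronic energy above the separated molecules at PBE0-D3(BJ)/def2-TZVP//B3LYP-D3(BJ)/def2-SVP in the gas phase came out 2.8 kcal/mol too low.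

What does the climb cost each partner? The electronic distortion energy of partner B at B3LYP-D3(BJ)/def2-SVP in the gas phase, 28.6 kcal/mol, is larger than that of partner A, 1.8 kcal/mol. Against this stands an electronic interaction energy of -17.9 kcal/mol between the two distorted partners at the transition state at B3LYP-D3(BJ)/def2-SVP in the gas phase.

Now look at the migrating proton. The calculation has O1-H1 measuring 0.99 Å at the reactant end of the path, then O1-H1 measuring 1.02 Å at the transition state. The forecast of 1.02 Å for O1-H1 came out exactly right, which counts as a hit.

The receiving oxygen comes next, and the optimised structure has H1-O7 measuring 1.58 Å. The forecast of 1.55 Å for H1-O7 came out 0.03 Å too short, which counts as a hit.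

For the peroxide link, the computed structures have O1-O3 measuring 1.43 Å at the reactant end of the path and O1-O3 measuring 1.85 Å at the transition state. At the carbon end, C10-O1 at the transition state, 2.17 Å, is longer than C6-O1, 1.95 Å.

How far has each bond come at the saddle point? The bond orders are of Wiberg's kind, in the IAO basis and the charges are IAO charges, at B3LYP-D3(BJ)/def2-SVP. For the new bonds to carbon, C6-O1 has made 42% of its change in bond order at the transition state, and C10-O1 has made 27% of its change in bond order. The peroxide link stands here: O1-O3 has made 49% of its change in bond order. As for the proton, H1-O7 has made 14% of its change in bond order, and O1-H1 has made 12% of its change in bond order. On average the several forming and breaking bonds stand at 29% of their change in bond order. The path has a single stage. The blind forecast that the transition state would be early holds: the transition state is early.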